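`Br[C:2]#[N+:7][O-:9].C[C:3](c1cc(F)cc(F)c1)=[CH2:6]`

The bonds to be made join C2 and O9 of `Br[C:2]#[N+:7][O-:9]` to C3 and C6 of `C[C:3](c1cc(F)cc(F)c1)=[CH2:6]`. The three-atom chain C2, N7, O9 carries the bromine on C2 and offers two ends. The other molecule has the methyl group and the difluorophenyl ring on C3, and C6 is the methylene end of its double bond. Whichever way the ends pair up, two new bonds form, C3-C6 drops to a single bond, C2-N7 drops to a double bond, and a five-membered ring closes around C2, N7, O9, C3 and C6. On both paths the bromine stays on C2, and the methyl group and the difluorophenyl ring stay on C3.

Which pairs can meet? There are two ways, and each has its name. The substituted carbon at carbon path runs as `Br[C:2]#[N+:7][O-:9].C[C:3](c1cc(F)cc(F)c1)=[CH2:6]>>C[C@@:3]1(c2cc(F)cc(F)c2)[C:2](Br)=[N:7][O:9][CH2:6]1`. Here C2-C3 and O9-C6 form. The ring atoms run C3, C2, N7, O9, C6 and back to C3, so the methylene carbon C6 ends up carrying the oxygen. The substituted carbon at oxygen path runs as `Br[C:2]#[N+:7][O-:9].C[C:3](c1cc(F)cc(F)c1)=[CH2:6]>>C[C@@:3]1(c2cc(F)cc(F)c2)[O:9][N:7]=[C:2](Br)[CH2:6]1`. Here C2-C6 and O9-C3 form. The ring atoms run C3, O9, N7, C2, C6 and back to C3, so the methylene carbon C6 ends up carrying C2. How are the two transition states built? How high is each barrier? Which path does the calculation favour?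

Take the structures at the saddle points. On both paths the reacting atoms form a ring of five atoms. One of the two optimised structures has C2-C3 at 2.28 Å and O9-C6 at 2.28 Å at the transition state of the substituted carbon at carbon path. The other has C2-C6 at 2.25 Å and O9-C3 at 2.56 Å at the transition state of the substituted carbon at oxygen path.

How high is each barrier? Unless the sentence names something else, read every energy as electronic energy at ωB97M-V/def2-TZVP on geometries from B3LYP-D3(BJ)/def2-SVP in the gas phase and every barrier as measured from the separated molecules. In the calculation, from the substituted carbon at oxygen path to the substituted carbon at carbon path the barrier in electronic energy above the separated molecules at ωB97M-V/def2-TZVP//B3LYP-D3(BJ)/def2-SVP in the gas phase goes up by 1.8 kcal/mol, from 8.8 kcal/mol to 10.6 kcal/mol. The substituted carbon at oxygen path is favoured over the substituted carbon at carbon path, of the paths computed.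

The two products have different neighbours on C3, and the next question concerns the energy of the whole reaction. How do the two rings stand against the starting molecules? The reaction energy in electronic energy between the separate, relaxed molecules of the two sides at ωB97M-V/def2-TZVP//B3LYP-D3(BJ)/def2-SVP in the gas phase on the substituted carbon at oxygen path, -58.9 kcal/mol, is lower than that on the substituted carbon at carbon path, -54.7 kcal/mol.

What sets the two saddle points apart? Two terms need fixing here. By bond order is meant the Wiberg bond order in the IAO basis, by charge the IAO charge, at B3LYP-D3(BJ)/def2-SVP. Where do the saddle points lie along their paths? The transition state is early in both paths.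

What of the charges on the chain that carries the bromine? The two paths are about the same in the charge on C2 and the charge on O9, all at the transition state.

Then come the two carbons of the double bond, C3 and C6. One structure carries 0.01 e on C3 at the transition state of the substituted carbon at carbon path and -0.24 e on C6. The other carries 0.05 e on C3 at the transition state of the substituted carbon at oxygen path and -0.29 e on C6.

How do the barriers read on the method that supplied the geometries? The barrier in electronic energy above the separated molecules at B3LYP-D3(BJ)/def2-SVP in the gas phase on the substituted carbon at carbon path, 5.8 kcal/mol, is higher than that on the substituted carbon at oxygen path, 3.3 kcal/mol.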